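What does it cost to move one hydrogen from a carbon of the substrate to the oxygen of the phthalimide oxyl? The reaction as drawn is `CCC(=O)SC[CH:6](CSC(=O)CC)CN(C)C.O=C1c2ccccc2C(=O)[N:1]1[O:5]>>CCC(=O)SC[C:6](CSC(=O)CC)CN(C)C.O=C1c2ccccc2C(=O)[N:1]1[OH:5]`. As drawn, the step is a hydrogen atom transfer to the phthalimide N-oxyl radical.

Read from the left, the substrate has H6 on C6, and C6 also bears three methylene groups. Two of these carry the sulfur of a thioester, and the third carries a dimethylamino group. In the phthalimide oxyl, O5 is bonded to N1 alone, and N1 stands between the two carbonyl groups of the ring. On the right, C6 has lost H6 and is drawn as the radical centre, while O5 bears the former H6. The C6-H6 bond breaks and H6-O5 forms. N1-O5 is drawn as a single bond on both sides.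

These drawings leave several questions open. How long are the forming and the breaking bond at the transition state? Does N1-O5 change in length between the reactant and the product, although its drawn form stays the same? How large is the barrier, and where does the step finish?

The transition state has 1.21 Å for H6-O5 and 1.36 Å for C6-H6 in the transition state. Beside these stand C6-H6 at 1.09 Å at the path's start and H6-O5 at 0.99 Å at the product end of the path. The nitrogen-oxygen bond of the oxyl shows N1-O5 measuring 1.25 Å at the reactant end, N1-O5 at 1.33 Å at the saddle and N1-O5 at 1.36 Å at the product end of the path.

For the energies, barriers count from the complex of both partners, in gas-phase electronic energy. The neural network potential OrbMol v2 gave both geometries and energies. The potential was fitted to ωB97M-V with def2-TZVPD. Every electronic energy holds a correction from a small network trained on like steps at the potential's target DFT level. The transfer of H6 from C6 to O5 meets a barrier that comes to 26.5 kcal/mol. The step as a whole carries a reaction energy that comes to 10.9 kcal/mol from the first minimum to the last, the products lying together as one complex. The start is one located arrangement of the partners, in one conformer, which need not be the lowest. Zero-point energy is not part of the electronic energies, and a hydrogen moves in this step. Not drawn is a hydrogen bond at the end, from the former H6 to a carbonyl oxygen (four bonds from C6).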